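What has to happen to the bonds in `CC[S:2][O:6][CH2:1][C:3]#[CH:5]>>CC[S@@:2]([CH:5]=[C:3]=[CH2:1])=[O:6]`, and how high is the barrier of this step?

One bond has to be made and one has to be broken: C5-S2 forms, and C1-O6 breaks. As drawn, from left to right, this step is a [2,3]-sigmatropic rearrangement of a propargylic sulfenate to an allenyl sulfoxide.

To see what those two changes involve, let us read along the chain of the reactant, `[CH:5]#[C:3][CH2:1][O:6][S:2]CC`, starting from sulfur. An ethyl group sits on S2, and the other neighbour of S2 is O6, joined to it by a single bond. O6 is bonded in turn to C1, a methylene carbon carrying two hydrogens. C1 is bonded to C3, which carries no hydrogen and is the inner carbon of the triple bond C5-C3. C5 is the terminal carbon of that triple bond and bears one hydrogen. Beyond these hydrogens, the ethyl group on S2 is the one group attached to the reacting atoms.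

Now notice where the new bond lies. S2 and C5 stand at the two ends of the chain S2, O6, C1, C3, C5, and at the transition state these reacting atoms form a ring of five atoms.

Three further bonds change their order as drawn. C3-C1 rises to a double bond, O6-S2 rises to a double bond, and C5-C3 goes from a triple bond to a double bond.

What is new in the product, `[CH2:1]=[C:3]=[CH:5][S@@:2](=[O:6])CC`, is a sulfur bearing the ethyl group, a double bond to oxygen and a bond to carbon, and an allene unit whose far end, C1, is a terminal methylene. The product is drawn with a defined configuration at S2.

Gas phase, electronic energies, barriers from the reactant at its lowest located minimum; the geometries come from B3LYP-D3(BJ)/def2-SVP. The barrier of this step: 23.8 kcal/mol at B3LYP/def2-SVP; 22.6 kcal/mol at B3LYP-D3(BJ)/def2-SVP; the move, -1.2 kcal/mol. For that change the class's median is -2.3 kcal/mol over 66 steps computed alike; eight of ten lie between -4.0 kcal/mol and -1.1 kcal/mol; this step lies inside that span. What to allow for on a next step of this class computed alike: 1.7 kcal/mol around the barrier at B3LYP/def2-SVP with the class's median added, as in eight of ten or more of these steps. On this step itself 23.8 kcal/mol with the median added gives 21.5 kcal/mol, 1.1 kcal/mol from the 22.6 kcal/mol at B3LYP-D3(BJ)/def2-SVP: within that allowance; without the median added the miss is 1.2 kcal/mol; this step is one of the 66 steps counted.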